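Let us put on the board what the forecaster could see: the two drawn structures, the list of bonds that change, and the method to be used. What the forecaster could see nothing of is any number from the calculation itself. The reactant is `C=[C:6](N)[CH2:2]/[C:3](C)=[N:4]/C` and the product is `C=[C:6](N)[N:4](C)[C:3](C)=[CH2:2]`. In the reactant C6 bears an amino group and a terminal methylene group and is bonded to the saturated carbon C2, which sits next to the imine carbon C3. In the product C6 is bonded to N4. Between the two pictures C6-N4 forms and C2-C6 breaks. C2-C3 rises to a double bond, and C3-N4 drops to a single bond. The four labelled atoms C6, C2, C3 and N4 make up a ring of four at the transition state.

Now the reasoning from the structures alone. The forecaster reasoned that a shift through four centres should be costly in itself. It reasoned further that the amino group on the migrating carbon should feed electrons into it, so that positive charge could build there while negative charge could spread over the three-atom fragment left behind. The forecaster judged that this separation of charge would be well supported by the substituents and by the nitrogen, and it expected the barrier to be brought down accordingly compared with an unassisted shift. On geometry, the forecaster thought that both partial bonds to the migrating carbon would be stretched to roughly equal degree, and it expected the carbon-carbon one to be a little the longer. The forecaster assumed that the two sides would lie close in energy, so that the transition state should be central.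

We turn to the calculation, and we begin with geometry. The saddle point shows lengths of 1.59 Å for C6-N4 and 1.85 Å for C2-C6 at the transition state. A word on terms before we go on: by bond order is meant the Wiberg bond order in the IAO basis, by charge the IAO charge, at B3LYP-D3(BJ)/def2-SVP on the data set's geometries. At the saddle point we find C6-N4 with a bond order of 0.73 at the transition state and C2-C6 with a bond order of 0.63. The other two bonds of the ring come out as C2-C3 with a bond order of 1.10 and C3-N4 with a bond order of 1.65. On how far each has come: C6-N4 has made 70% of its change in bond order, and C2-C6 has made 37% of its change in bond order. On the pair: the two forming and breaking bonds have made 53% of their change in bond order on average. The charges there are 0.24 e on C6, -0.41 e on C2 and -0.05 e on N4.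

Next we need energies, and a convention for them: energies are given in electronic energy at B3LYP-D3/TZVP in the gas phase, unless something else is named, and a barrier is counted from the reactant as the data set optimised it on its own. The saddle point and the energies, at B3LYP-D3/TZVP, come from the RGD1 data set, which assigned the saddle point to this reaction with a trained classifier and reports no path followed from it at a DFT level; ours, on the data set's geometries, are the bond orders and charges, at B3LYP-D3(BJ)/def2-SVP. For the forward step the calculation gives a barrier in electronic energy at B3LYP-D3/TZVP in the gas phase (above the reactant as the data set optimised it on its own) that comes to 72.3 kcal/mol. Between the two sides it gives a reaction energy of 7.6 kcal/mol in electronic energy at B3LYP-D3/TZVP in the gas phase (between the molecules of the two sides, each as the data set optimised it on its own). For the way back it gives a reverse barrier in electronic energy at B3LYP-D3/TZVP in the gas phase (above the product as the data set optimised it on its own) that comes to 64.7 kcal/mol.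

We go through the items one by one. On the carbon-nitrogen distance: the blind forecast of 2.02 Å for C6-N4 at the transition state is 0.43 Å longer than the calculated value. On the carbon-carbon distance: the forecast of 2.10 Å for C2-C6 is 0.25 Å longer than the calculated value. On the position of the saddle point: the blind forecast that the transition state would be central holds: the saddle point is central. On the height of the climb: the blind forecast of 34.0 kcal/mol for the barrier in electronic energy at B3LYP-D3/TZVP in the gas phase (above the reactant as the data set optimised it on its own) lies 38.3 kcal/mol under the calculated value.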